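Two bonds have to break in `N#C[C:9]1=[C:1](C2OCCO2)[C@@H:6]2O[C@H:7]1[CH:4]=[CH:8]2>>N#C[c:9]1[c:1](C2OCCO2)[cH:6]o[cH:7]1.[CH:8]#[CH:4]`: C6-C8 and C7-C4. C6 and C7 are the bridgehead carbons, tied to each other through the ring oxygen, while C8 and C4 form the doubly bonded bridge between them. C1 carries the dioxolane ring and C9 the cyano group.

What becomes of these atoms? C8 and C4 leave as `C#C`. The five-membered ring of C6, the oxygen, C7, C9 and C1 remains as `N#C[c:9]1[cH:7]o[cH:6][c:1]1C1OCCO1`. In that ring C6-C1 rises to a double bond, C9-C7 rises to a double bond, and C1-C9 drops to a single bond. The step drawn here, read from left to right, is a retro-Diels-Alder loss of an alkyne from a 7-oxanorbornadiene to a furan.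

How high is the saddle point of this step, and which number deserves the name of barrier? Does the answer move with the kind of energy, with the method, with the medium? Read every energy as electronic energy at ωB97M-V/def2-TZVP on geometries from B3LYP-D3(BJ)/def2-SVP in the gas phase unless the sentence names something else, and every barrier as measured from the reactant at its lowest located minimum. On that footing, the calculation places the saddle point at a barrier of 43.3 kcal/mol at ωB97M-V/def2-TZVP//B3LYP-D3(BJ)/def2-SVP in the gas phase, in electronic energy, above the reactant at its lowest located minimum.

What happens once the vibrations enter? The first entry on that road is a barrier of 40.0 kcal/mol at ωB97M-V/def2-TZVP//B3LYP-D3(BJ)/def2-SVP in the gas phase, in electronic energy with zero-point energy, above the reactant at its lowest located minimum. Next stands a barrier of 40.6 kcal/mol at ωB97M-V/def2-TZVP//B3LYP-D3(BJ)/def2-SVP in the gas phase, in enthalpy, above the reactant at its lowest located minimum. Then comes a barrier of 39.2 kcal/mol at ωB97M-V/def2-TZVP//B3LYP-D3(BJ)/def2-SVP in the gas phase, in free energy (harmonic, 1 atm), above the reactant at its lowest located minimum. Reworking the low modes gives a barrier of 39.4 kcal/mol at ωB97M-V/def2-TZVP//B3LYP-D3(BJ)/def2-SVP in the gas phase, in free energy (low modes after Grimme, 1 atm), above the reactant at its lowest located minimum. The standard state of a free energy for a dissolved species is the reference concentration to which that species is referred. Under the other standard state the calculation has a barrier of 39.2 kcal/mol at ωB97M-V/def2-TZVP//B3LYP-D3(BJ)/def2-SVP in the gas phase, in free energy (harmonic, 1 M), above the reactant at its lowest located minimum and a barrier of 39.4 kcal/mol at ωB97M-V/def2-TZVP//B3LYP-D3(BJ)/def2-SVP in the gas phase, in free energy (low modes after Grimme, 1 M), above the reactant at its lowest located minimum.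

What does the method do when the geometries stay fixed? Level after level on the same structures (the saddle point and the minima on both sides, from B3LYP-D3(BJ)/def2-SVP), the barrier in electronic energy above the reactant at its lowest located minimum in the gas phase reads 38.9 kcal/mol at B3LYP-D3(BJ)/def2-SVP, 39.7 kcal/mol at M06-2X/def2-TZVP, 43.6 kcal/mol at PBE0-D3(BJ)/def2-TZVP and 43.3 kcal/mol at ωB97M-V/def2-TZVP. Set against the geometry's own method, going from B3LYP-D3(BJ)/def2-SVP to M06-2X/def2-TZVP//B3LYP-D3(BJ)/def2-SVP, in electronic energy in the gas phase, moves the barrier, counted from the reactant at its lowest located minimum, by 0.8 kcal/mol, which counts as about the same. Likewise, going from B3LYP-D3(BJ)/def2-SVP to PBE0-D3(BJ)/def2-TZVP//B3LYP-D3(BJ)/def2-SVP, in electronic energy in the gas phase, raises the barrier, counted from the reactant at its lowest located minimum, by 4.7 kcal/mol.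

And the medium around the molecule? For acetonitrile, going from the gas phase to a conductor-like polarizable continuum model of acetonitrile at B3LYP-D3(BJ)/def2-SVP, in electronic energy, moves the barrier, counted from the reactant at its lowest located minimum, by 0.1 kcal/mol, which counts as about the same. With its second model, going from the gas phase to the SMD (solvation model based on density) continuum model of acetonitrile at B3LYP-D3(BJ)/def2-SVP, in electronic energy, raises the barrier, counted from the reactant at its lowest located minimum, by 1.2 kcal/mol. For toluene, going from the gas phase to a conductor-like polarizable continuum model of toluene at B3LYP-D3(BJ)/def2-SVP, in electronic energy, moves the barrier, counted from the reactant at its lowest located minimum, by 0.1 kcal/mol, which counts as about the same. With its second model, going from the gas phase to the SMD (solvation model based on density) continuum model of toluene at B3LYP-D3(BJ)/def2-SVP, in electronic energy, raises the barrier, counted from the reactant at its lowest located minimum, by 1.5 kcal/mol.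

Where does the step lead? The step ends with a reaction energy of 10.3 kcal/mol at B3LYP-D3(BJ)/def2-SVP in the gas phase, in electronic energy, between the minima at the two ends of the path. The path closes on a reaction energy of 13.0 kcal/mol at ωB97M-V/def2-TZVP//B3LYP-D3(BJ)/def2-SVP in the gas phase, in electronic energy, between the minima at the two ends of the path.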